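The exam question: follow the reaction `O=C(C(F)(F)F)[C:9]#[N+:5][S-:4].CC(C)N(C)[C:2]#[N:6]>>CC(C)N(C)[c:2]1[s:4][n:5][c:9](C(=O)C(F)(F)F)[n:6]1` along its path from the two reactants towards the ring, and state the height of its barrier and the order in which its bonds change.

On the left, C9 carries a carbonyl group that bears a trifluoromethyl group, and C9 is triple-bonded to N5. N5 has a formal positive charge and is bonded to S4, which has a formal negative charge. The chain C9, N5, S4 has three atoms, and C9 and S4 are its two ends. In the partner, C2 carries an amine nitrogen with a methyl group and an isopropyl group, and C2 is triple-bonded to N6, which carries nothing further. The product on the right holds a five-membered ring of two carbons, two nitrogens and one sulfur. Within that ring, N6 stands between C2 and C9, and N5 stands between C9 and S4. Two bonds form to close it: C9-N6 and S4-C2. In the drawn product, C9-N5 and N6-C2 are ring bonds. S4 stays bonded to N5, the carbonyl group stays on C9, and the amine nitrogen stays on C2. The formal charges on N5 and S4 are absent from the drawn product.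

The step drawn here, read from left to right, is a 1,3-dipolar cycloaddition of a nitrile sulfide to a nitrile.

Energies are given in electronic energy at B3LYP-D3(BJ)/def2-SVP in the gas phase, unless something else is named, and a barrier is counted from the complex of the two partners. Bond orders are Wiberg bond orders in the IAO basis.

Where does the transition state lie on the path? The transition state comes at 22% of the stretch of the path in which the bonds change. How high is the barrier? The calculation puts it at a 12.4 kcal/mol barrier in electronic energy above the complex of the two partners at B3LYP-D3(BJ)/def2-SVP in the gas phase. Beside it stands a 13.6 kcal/mol barrier in electronic energy above the complex of the two partners at ωB97M-V/def2-TZVP//B3LYP-D3(BJ)/def2-SVP in the gas phase.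

Next, look at C9 and N6, and at S4 and C2. At 22% of the stretch of the path in which the bonds change the electronic energy at B3LYP-D3(BJ)/def2-SVP in the gas phase is 12.4 kcal/mol above the complex of the two partners, with C9-N6 at 1.92 Å (bond order 0.38), S4-C2 at 3.19 Å (0.09).

How far have C9-N6 and S4-C2 moved by the transition state? The two forming bonds have made 19% of their change in bond order at the transition state, on average: by that measure (under 40% early, over 60% late) it is early; where it lies on the way, in per cent of the stretch, is another measure. Which of C9-N6 and S4-C2 has come further there? At the transition state, S4-C2 is less advanced than C9-N6.

Do C9-N6 and S4-C2 change together or one after the other? Along the path C9-N6 changes before S4-C2. C9-N6 reaches half of its change at 32% of the stretch of the path in which the bonds change, and S4-C2 reaches half of its change at 69% of that stretch. The path has a single stage.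

The stretch closes on the atoms C9, N6, S4 and C2. At 100% of the stretch of the path in which the bonds change the electronic energy at B3LYP-D3(BJ)/def2-SVP in the gas phase is 35.2 kcal/mol below the complex of the two partners, with C9-N6 at 1.37 Å (bond order 1.22), S4-C2 at 1.90 Å (0.99). At 100% of that stretch the path is not yet at its end: the energy there lies 14.6 kcal/mol above the minimum at the product end of the path. The calculation gives a reaction energy in electronic energy between the minima at the two ends of the path at B3LYP-D3(BJ)/def2-SVP in the gas phase that comes to -49.8 kcal/mol. For steps of this kind the more reliable ωB97M-V/def2-TZVP puts the reaction energy about 8 kcal/mol lower than B3LYP-D3(BJ)/def2-SVP does, which would make it about -58 kcal/mol for this step.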